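`FC(F)(F)[C@H:9]([CH2:7][CH:8]=[CH2:2])[CH:5]=[CH2:1]`

The ring in which the bonds change runs C1, C2, C8, C7, C9, C5 and back to C1. In the reactant `FC(F)(F)[C@H:9]([CH2:7][CH:8]=[CH2:2])[CH:5]=[CH2:1]` this ring is open between the two terminal methylene carbons C1 and C2. C9 carries the trifluoromethyl group, a hydrogen, the vinyl group that begins at C5, and the allyl group that begins at C7.

What must happen to reach `FC(F)(F)/[CH:9]=[CH:5]/[CH2:1][CH2:2][CH:8]=[CH2:7]`? C2-C1 forms and C7-C9 breaks. C8-C7 rises to a double bond, and so does C9-C5. C2-C8 drops to a single bond, and so does C5-C1. The trifluoromethyl group stays on C9 throughout, and in the product C9 is an end of the new double bond to C5.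

What shape does the saddle point have? There the reacting atoms form a ring of six atoms, and the optimised structure is a boat. The saddle point and the minima on both sides were optimised at B3LYP-D3(BJ)/def2-SVP in the gas phase; each other level is a single point on those structures.

How high is the climb, and how much does the number move when the level changes while the structures stay as they are? One convention must be set down beforehand: what follows is electronic energy at B3LYP-D3(BJ)/def2-SVP in the gas phase wherever nothing else is named, with each barrier counted from the reactant at its lowest located minimum.

What does the change to the other level with the same functional name do? For this saddle point, going from B3LYP-D3(BJ)/def2-SVP to B3LYP/6-31G(d)//B3LYP-D3(BJ)/def2-SVP, in electronic energy in the gas phase, raises the barrier, counted from the reactant at its lowest located minimum, by 2.0 kcal/mol (this shift includes the effect of dropping the dispersion correction).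

And the next level by name? Here going from B3LYP-D3(BJ)/def2-SVP to PBE0-D3(BJ)/def2-SVP//B3LYP-D3(BJ)/def2-SVP, in electronic energy in the gas phase, raises the barrier, counted from the reactant at its lowest located minimum, by 3.1 kcal/mol.

And the remaining one, with its own basis set? In this case going from B3LYP-D3(BJ)/def2-SVP to M06-2X/def2-TZVP//B3LYP-D3(BJ)/def2-SVP, in electronic energy in the gas phase, raises the barrier, counted from the reactant at its lowest located minimum, by 5.5 kcal/mol.

Where do the barriers themselves stand? At the geometry's own level the calculation finds a 39.1 kcal/mol barrier in electronic energy above the reactant at its lowest located minimum at B3LYP-D3(BJ)/def2-SVP in the gas phase.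

The single point that comes next in the same order yields a 41.1 kcal/mol barrier in electronic energy above the reactant at its lowest located minimum at B3LYP/6-31G(d)//B3LYP-D3(BJ)/def2-SVP in the gas phase.

After it stands a 42.2 kcal/mol barrier in electronic energy above the reactant at its lowest located minimum at PBE0-D3(BJ)/def2-SVP//B3LYP-D3(BJ)/def2-SVP in the gas phase.

The series of barriers closes with a 44.7 kcal/mol barrier in electronic energy above the reactant at its lowest located minimum at M06-2X/def2-TZVP//B3LYP-D3(BJ)/def2-SVP in the gas phase.

How do reactant and product compare in energy? The geometry's own level computes a reaction energy of 0.2 kcal/mol in electronic energy between the separate, relaxed molecules of the two sides at B3LYP-D3(BJ)/def2-SVP in the gas phase. The second level in the order has a reaction energy of -1.3 kcal/mol in electronic energy between the separate, relaxed molecules of the two sides at B3LYP/6-31G(d)//B3LYP-D3(BJ)/def2-SVP in the gas phase. Then comes a reaction energy of 0.1 kcal/mol in electronic energy between the separate, relaxed molecules of the two sides at PBE0-D3(BJ)/def2-SVP//B3LYP-D3(BJ)/def2-SVP in the gas phase. At the end stands a reaction energy of 0.7 kcal/mol in electronic energy between the separate, relaxed molecules of the two sides at M06-2X/def2-TZVP//B3LYP-D3(BJ)/def2-SVP in the gas phase.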